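Start with what hangs on the atoms whose bonds change. In the diazo partner, `C[CH:3]=[N+:5]=[N-:1]`, C3 carries a methyl group and one hydrogen. C3 is double-bonded to N5, and N5 is double-bonded in turn to the end nitrogen, N1. As drawn, N5 has a formal plus charge and N1 a formal minus charge. In the other partner, `Fc1ccc([C:2](c2ccccc2)=[S:8])cc1`, C2 carries two aromatic rings, a plain phenyl ring and a phenyl ring with fluorine para to C2, and it is double-bonded to the sulfur, S8. The product side is a single molecule, `C[C@H:3]1[N:5]=[N:1][C@@:2](c2ccccc2)(c2ccc(F)cc2)[S:8]1`. The step drawn here, read from left to right, is a 1,3-dipolar cycloaddition of a diazo compound to a thiocarbonyl group. The other way round in which these two partners could join is not computed here, so this calculation says nothing on which way round is preferred.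

Two bonds are new on the product side. C3-S8 forms between the carbon of the diazo partner and the sulfur. N1-C2 forms between the end nitrogen and the carbon of the other partner. C3-N5 drops to a single bond, and S8-C2 drops to a single bond. The new bonds close a ring of five atoms: C3, N5, N1, C2 and S8. Inside that ring, N5 and N1 are joined by a double bond, and the two formal charges of the diazo partner are gone. C3 now has four different groups on it: methyl, hydrogen, N5 and S8. C2 also has four: the phenyl ring, the fluorinated ring, N1 and S8. The product is drawn with a defined configuration at both of these carbons. Every atom of both partners is in the product.

One set of geometries, optimised at B3LYP-D3(BJ)/def2-SVP, serves both levels; a reaction energy is the difference between the separate, relaxed molecules of the two sides; the energies are electronic, in the gas phase. The reaction energy of this step is -16.1 kcal/mol at B3LYP/def2-SVP, -25.4 kcal/mol at B3LYP-D3(BJ)/def2-SVP: a shift of -9.3 kcal/mol. Within the class, over 71 counted steps, the shift has a median of -8.1 kcal/mol, eight of ten from -9.5 kcal/mol to -6.2 kcal/mol; this step, not one of those counted, lies inside that span. On a further step of the class, take 8.1 kcal/mol off the value at B3LYP/def2-SVP, and the result estimates that step's reaction energy at B3LYP-D3(BJ)/def2-SVP, give or take 1.9 kcal/mol (how far that span reaches from its median); the margin is on the shift between the two levels alone, not on how accurate either level is. Worked on this step, -16.1 kcal/mol less 8.1 kcal/mol makes -24.2 kcal/mol, against -25.4 kcal/mol at B3LYP-D3(BJ)/def2-SVP, 1.2 kcal/mol away, inside the margin. For steps much like this one the more reliable ωB97M-V/def2-TZVP puts the reaction energy about 8 kcal/mol lower than B3LYP-D3(BJ)/def2-SVP does, which would make it about -33 kcal/mol for this step.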